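Let us begin with what the forecaster could see, and what it could not. It had the structures, the bonds that change, the level, the medium and the question. It had no number from the calculation. You start from the same place, so here is the step as drawn: `COc1ccccc1[N@H+:3](C)[BH3-:9].[CH2:7]=[O:6]>>COc1ccccc1[N:3](C)[BH2:9].[CH3:7][OH:6]`. The step drawn here, read from left to right, is a transfer of two hydrogens from an amine borane to a carbonyl group. Partner A is `[BH3-:9][N@@H+:3](C)c1ccccc1OC`, which bears H3, H9, N3 and B9, and partner B is `[CH2:7]=[O:6]`, which bears O6 and C7.

What can you read off the drawing? In partner A, N3 carries H3, a methyl group, the boron B9 and an aromatic ring, and that ring has a methoxy group on the neighbouring ring carbon. B9 carries H9 and two further hydrogens. N3 bears a formal plus charge and B9 a formal minus charge. In partner B, C7 is doubly bonded to O6. Which bonds must change? H3-N3 and B9-H9 break, while H3-O6 and H9-C7 form. H3 goes to oxygen and H9 goes to carbon, so C7-O6 drops to a single bond and partner B leaves as methanol.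

Now, what would you do with that picture? The forecaster reasoned that the aryl ring would pull electron density away from N3. It expected that pull to weaken the hydride push from B9 and to ease the loss of the proton from N3. It thought that partner B would be a very willing acceptor at carbon. The methoxy oxygen might offer a weak contact in the complex, which would raise the barrier slightly. The forecaster judged the barrier from the balance of these effects.

And the lengths? The forecaster reasoned that the hydride motion would be the more advanced one, because it thought the boron-hydrogen bond the weaker and more polarizable. It expected B9-H9 to be stretched beyond its normal length. H3 should still sit closer to N3 than to O6, which would leave H3-O6 long. The forecaster concluded that neither bond would be near its product value. It expected a central transition state.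

Now you turn to the calculation, and the climb comes before anything else. Energies are given in electronic energy at ωB97M-V/def2-TZVP//B3LYP-D3(BJ)/def2-SVP in the gas phase and a barrier is counted from the complex of the two partners, unless something else is named. For this step the calculation gives a barrier of 9.2 kcal/mol above the complex of the two partners, in electronic energy at ωB97M-V/def2-TZVP//B3LYP-D3(BJ)/def2-SVP in the gas phase. The blind forecast of 22.0 kcal/mol for the barrier in electronic energy above the complex of the two partners at ωB97M-V/def2-TZVP//B3LYP-D3(BJ)/def2-SVP in the gas phase lies 12.8 kcal/mol over the calculated value.

How does the energy stand at the far end? Next comes a -24.5 kcal/mol reaction energy between the minima at the two ends of the path, in electronic energy at ωB97M-V/def2-TZVP//B3LYP-D3(BJ)/def2-SVP in the gas phase. The path runs in one stage.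

What does the saddle point look like? Take the boron side. The optimised structures have B9-H9 measuring 1.23 Å at the reactant end of the path and B9-H9 measuring 1.36 Å at the transition state. The forecast of 1.38 Å for B9-H9 is 0.02 Å longer than the calculated value and counts as a hit.

Now the oxygen side, where the calculation sets H3-O6 measuring 0.97 Å at the product end of the path against H3-O6 measuring 1.44 Å at the transition state. The forecast of 1.45 Å for H3-O6 is 0.01 Å longer than the calculated value and counts as a hit.

What of the two remaining bonds? On the nitrogen side you find H3-N3 measuring 1.03 Å at the reactant end of the path and H3-N3 measuring 1.10 Å at the transition state. On the carbon side you find H9-C7 measuring 1.42 Å and H9-C7 measuring 1.11 Å at the product end of the path.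

Lengths are one measure, and you also want the electrons. Here the bond orders are of Wiberg's kind, in the IAO basis and the charges are IAO charges, at B3LYP-D3(BJ)/def2-SVP. Where does the charge go? Partner A has given up 0.28 e of charge at the transition state, and partner B has taken up 0.28 e of charge at the transition state. Inside partner B, the path goes from a charge of -0.36 e on O6 at the reactant end of the path to a charge of -0.54 e on O6 at the transition state. Inside partner A, look at a charge of -0.35 e on B9 at the reactant end of the path and a charge of -0.17 e on B9 at the transition state.

How far have the bonds come? On the two bonds that break, the bond order of B9-H9 at the transition state, 0.54, is smaller than that of H3-N3, 0.64. On the two that form, the bond order of H9-C7 at the transition state, 0.40, is larger than that of H3-O6, 0.24. The heavy-atom frame of the ring of reacting atoms carries a C7-O6 bond order of 1.44 at the transition state and a B9-N3 bond order of 0.86. Put each bond on its own scale. B9-H9 has covered 44% of the way to its product bond order, and H9-C7 has covered 42% of the way to its product bond order. H3-N3 has covered 22% of the way to its product bond order, and H3-O6 has covered 22% of the way to its product bond order. The four forming and breaking bonds have made 33% of their change in bond order on average.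

So where does that leave the transition state? The blind forecast that the transition state would be central does not hold: this is an early transition state.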